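I start with two drawings: `C[C@:5]1([CH2:7]O)[O:4][CH2:11]1>>C[C-:5]=[O+:4][CH2:11][CH2:7]O` is the first reaction and `[H]/N=C(/N[CH3:2])[C:3]#[N:9]>>[H]/N=C1/N[CH2:2]/[C:3]1=[N:9]\[H]` is the second reaction. Which has the higher free-energy barrier, the epoxide that opens into a chain or the cyano compound that closes into a ring?

I begin with the epoxide, `C[C@:5]1([CH2:7]O)[O:4][CH2:11]1`. Its ring has three atoms: C5, O4 and C11. C5 carries two groups outside the ring. One is a methyl group. The other is a hydroxymethyl group, and its carbon is C7. C11 is a plain ring methylene. C5 is a stereocentre in this drawing. I note where the hydrogens are: on the methyl group, on C7, on C11 and on the hydroxyl oxygen. Each of them stays on its own atom.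

Now I go through the bonds one at a time. C5-C11 breaks, and the ring opens. C5-C7 breaks too, and the hydroxymethyl group comes off C5. C7-C11 forms, and the hydroxymethyl group now hangs on C11. C5-O4 rises to a double bond. I settle on that reading: C7 has moved from C5 to C11, and the oxygen has stayed bonded to both of its ring neighbours.

The end point is `C[C-:5]=[O+:4][CH2:11][CH2:7]O`. I read it along the chain. The methyl group is on C5, C5 is double-bonded to O4, O4 is bonded to C11, C11 is bonded to C7, and the hydroxyl is on C7. C5 now has just two neighbours, the methyl carbon and O4. The drawing puts a formal minus on C5 and a formal plus on O4. The reactant carried no formal charges. The ring is gone, and so is the stereocentre.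

Next comes the cyano compound, `[H]/N=C(/N[CH3:2])[C:3]#[N:9]`. Its central carbon holds three groups: an imine nitrogen with its hydrogen, an amine nitrogen, and the cyano group. The amine nitrogen carries a hydrogen and a methyl group, and the methyl carbon is C2. H2 is one of the three hydrogens on C2. The cyano group is C3 joined to N9 by a triple bond.

Again I take the bonds in turn. C2-H2 breaks. N9-H2 forms, and H2 is now on nitrogen. C2-C3 forms, and a ring closes. C3-N9 is drawn triple in the reactant and double in the product.

The end point is `[H]/N=C1/N[CH2:2]/[C:3]1=[N:9]\[H]`. Its ring has four atoms: the central carbon, the amine nitrogen, C2 and C3. The methyl group has become a ring methylene. The cyano group has become an imine, and its nitrogen carries a hydrogen. The central carbon keeps its own imine nitrogen. Neither side of this drawing has formal charges.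

I put the two accounts next to each other. A ring opens in the first reaction and a ring closes in the second reaction. Each reaction makes one new carbon-carbon bond. The first reaction breaks two carbon-carbon bonds, and the second reaction breaks none. The first reaction holds oxygen and no nitrogen, and the second reaction holds nitrogen and no oxygen. Formal charges appear in the product of the first reaction alone.

Holding the two drawings side by side, I note that in the second reaction a hydrogen is among the atoms whose bonds form or break, in the first reaction none is; both start from one molecule and end as one; the two are paired because their electronic barriers lie within 5.0 kcal/mol, their heavy atoms within three, they share no molecule and are not of one class.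

Each barrier is counted from the minimum at the reactant end of the path; all stand at ωB97M-V/def2-TZVP on geometries from B3LYP-D3(BJ)/def2-SVP in the gas phase. A frequency calculation at B3LYP-D3(BJ)/def2-SVP gives the zero-point and thermal terms; the temperature is 298.15 K.

For the first reaction, in kcal/mol: 99.5 in electronic energy, 96.7 with zero-point energy, 96.7 as an enthalpy, 96.7 as a free energy (harmonic, 1 atm), 96.7 as a free energy (low modes after Grimme, 1 M). The barrier of the second reaction, kind by kind, in kcal/mol: 98.9 (electronic energy), 94.4 (with zero-point energy), 94.1 (enthalpy), 95.2 (free energy, harmonic, 1 atm), 95.0 (free energy, low modes after Grimme, 1 M).

A move of the standard state from 1 atm to 1 M changes neither free-energy barrier: one species goes in and one saddle point comes out in each reaction. What is left of the last step once the standard state is set aside, about 0.0 in the first reaction and about -0.1 kcal/mol in the second, is the low modes' treatment after Grimme.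

The two barriers, within 1.0 kcal/mol of each other in electronic energy, lie 1.7 kcal/mol apart in free energy (low modes after Grimme, 1 M), the first reaction's the higher. Zero-point energy gives +1.7, the step to enthalpy +0.3, the step to free energy -1.1 and the last step +0.2 kcal/mol to the first reaction's barrier less the second's: in sum +1.1 kcal/mol, from +0.6 kcal/mol in electronic energy to +1.7 kcal/mol in free energy (low modes after Grimme, 1 M); a plus raises the first reaction's barrier against the second's. No other step moves the gap as far as zero-point energy does; among pairs of this kind (a hydrogen at the changing bonds in one reaction alone; both from one molecule to one) chosen as this one is, computed alike, in which one step leads at all, it is that step in 74 of every 100; the parts of zero-point energy and of the step to free energy have opposite signs. Zero-point energy shifts the second reaction's barrier by -4.5 and the first reaction's by -2.8 kcal/mol; the lower of the two steps is the second reaction's.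

C2-H2 sits in the methyl group on the amine nitrogen of the second reaction. The drawings show eight bonds to hydrogen at the start of the first reaction and five at the start of the second. The first reaction has eight modes above 2,500 cm-1 in the reactant and eight at the saddle point; the second has five and four; in both the first count equals the number of bonds to hydrogen atoms; in the second reaction one bond to hydrogen breaks, C2-H2, and one such mode is missing at the saddle point; in the first reaction none breaks and none is missing. The modes above 2,500 cm-1 move the first reaction's barrier by -0.4 and the second's by -4.4 kcal/mol: the second reaction's part is the lower; all other modes together move the first's by -2.4 and the second's by -0.1 kcal/mol. In this pair, as in 79 of 100 of its kind, the lower zero-point step is that of the reaction with a hydrogen among the atoms whose bonds form or break; here every pair of the kind is counted, whichever step leads, and only the two zero-point steps are compared. In the second reaction one stretch of a bond to hydrogen, a mode above 2,500 cm-1, is there in the reactant and not at the saddle point: that of the bond that breaks; its zero-point energy comes off the barrier; the modes above 2,500 cm-1 put 4.0 kcal/mol between the two zero-point steps, and all other modes together close 2.3 kcal/mol of that gap again.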